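`CC[C:4](C)=[N+:3]=[N-:7].C[C:8]#[C:6]c1ccoc1`

The diazo carbon C4 carries an ethyl group and a methyl group, and N3 and N7 lie beyond it. Across the triple bond of the alkyne, C8 carries a methyl group and C6 a furan ring. The reaction as drawn is `CC[C:4](C)=[N+:3]=[N-:7].C[C:8]#[C:6]c1ccoc1>>CC[C@@:4]1(C)[N:3]=[N:7][C:6](c2ccoc2)=[C:8]1C`.

The step drawn here, read from left to right, is a 1,3-dipolar cycloaddition of a diazo compound to an alkyne.

Which bonds must change? Two bonds form, C4-C8 and N7-C6. A ring of five atoms closes through C4, N3, N7, C6 and C8, while C4-N3 drops to a single bond and C6-C8 drops from a triple to a double bond.

What could be foreseen from these structures? The forecaster reasoned that the alkyne was unactivated. It expected the ethyl and methyl groups on C4 to hinder bonding to the methyl-bearing C8. The forecaster judged that the furan ring would lose some conjugation with the triple bond. From these costs one would expect a raised barrier. The reaction energy should be strongly negative, with a triple bond and a cumulated dipole expected to give way to two new sigma bonds. The forecaster thought that the ring with its azo group and quaternary centre would temper this.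

How high is the climb? What follows is electronic energy at ωB97M-V/def2-TZVP on geometries from B3LYP-D3(BJ)/def2-SVP in the gas phase, with each barrier counted from the separated molecules, wherever nothing else is named. The calculation finds a barrier that comes to 14.2 kcal/mol above the separated molecules, in electronic energy at ωB97M-V/def2-TZVP//B3LYP-D3(BJ)/def2-SVP in the gas phase. On the height of the climb, the blind forecast of 22.0 kcal/mol for the barrier in electronic energy above the separated molecules at ωB97M-V/def2-TZVP//B3LYP-D3(BJ)/def2-SVP in the gas phase lies 7.8 kcal/mol over the calculated value.

What does the kind of energy do to that figure? The first correction brings a barrier that comes to 15.4 kcal/mol above the separated molecules, in electronic energy with zero-point energy at ωB97M-V/def2-TZVP//B3LYP-D3(BJ)/def2-SVP in the gas phase. Enthalpy gives a barrier that comes to 14.7 kcal/mol above the separated molecules, in enthalpy at ωB97M-V/def2-TZVP//B3LYP-D3(BJ)/def2-SVP in the gas phase.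

The free energy of activation is the difference in Gibbs free energy between the transition state and the starting point, at a stated temperature and standard state. The step to this quantity brings a barrier that comes to 29.4 kcal/mol above the separated molecules, in free energy (harmonic, 1 atm) at ωB97M-V/def2-TZVP//B3LYP-D3(BJ)/def2-SVP in the gas phase. The treatment of the low modes yields a barrier that comes to 29.6 kcal/mol above the separated molecules, in free energy (low modes after Grimme, 1 atm) at ωB97M-V/def2-TZVP//B3LYP-D3(BJ)/def2-SVP in the gas phase. The change of standard state gives a barrier that comes to 27.5 kcal/mol above the separated molecules, in free energy (harmonic, 1 M) at ωB97M-V/def2-TZVP//B3LYP-D3(BJ)/def2-SVP in the gas phase. Both treatments at once give a barrier that comes to 27.7 kcal/mol above the separated molecules, in free energy (low modes after Grimme, 1 M) at ωB97M-V/def2-TZVP//B3LYP-D3(BJ)/def2-SVP in the gas phase.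

Where does the count start? The two partners also form a complex, and that minimum is a second zero. From it the calculation reports a barrier that comes to 19.2 kcal/mol above the complex of the two partners, in electronic energy at ωB97M-V/def2-TZVP//B3LYP-D3(BJ)/def2-SVP in the gas phase. The same zero carries a barrier that comes to 22.1 kcal/mol above the complex of the two partners, in free energy (harmonic, 1 atm) at ωB97M-V/def2-TZVP//B3LYP-D3(BJ)/def2-SVP in the gas phase. A separate comparison of the two zeros uses the geometry level. Counted from the complex of the two partners the barrier in electronic energy at B3LYP-D3(BJ)/def2-SVP in the gas phase is 6.7 kcal/mol higher than counted from the separated molecules. Keep basis-set superposition in mind: with a double-zeta basis, partners that sit close use each other's basis functions, so the complex and the saddle point both come out a few kcal/mol too low relative to the separated molecules.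

Where does the step lead? The path spans a reaction energy of -55.3 kcal/mol between the minima at the two ends of the path, in electronic energy at ωB97M-V/def2-TZVP//B3LYP-D3(BJ)/def2-SVP in the gas phase. The geometry level gives a reaction energy of -49.6 kcal/mol between the minima at the two ends of the path, in electronic energy at B3LYP-D3(BJ)/def2-SVP in the gas phase. The free molecules show a reaction energy of -60.6 kcal/mol between the separate, relaxed molecules of the two sides, in electronic energy at ωB97M-V/def2-TZVP//B3LYP-D3(BJ)/def2-SVP in the gas phase. The blind forecast of -42.0 kcal/mol for the reaction energy in electronic energy between the separate, relaxed molecules of the two sides at ωB97M-V/def2-TZVP//B3LYP-D3(BJ)/def2-SVP in the gas phase lies 18.6 kcal/mol over the calculated value.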